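`C[Si:8](C)(C)[N:9]1CCC[C:7]1=[O:5]`

Take a look at the drawing: a five-membered lactam with a trimethylsilyl group on its nitrogen. That nitrogen is N9, and next to it stands the carbonyl carbon C7, which carries O5. Here is the step: `C[Si:8](C)(C)[N:9]1CCC[C:7]1=[O:5]>>C[Si:8](C)(C)[O:5][C:7]1=[N:9]CCC1`. As drawn, from left to right, this step is a 1,3-shift of a silyl group from nitrogen to oxygen. What has to change? Si8-N9 breaks, Si8-O5 forms, C7-O5 drops to a single bond, and N9-C7 rises to a double bond.

What would you expect with only these structures in hand? The forecaster pictured one transition state with a five-coordinate Si8 between N9 and O5. The forecaster reasoned that silicon would tolerate such coordination far better than carbon. It argued that the small angle at silicon would still push the barrier up. It also reasoned that a strong bond would have to break before the new one was fully made. And the two ends? The forecaster argued that the stronger silicon-oxygen bond would favour the product. It expected the amide delocalisation and the carbonyl double bond of the reactant to pull the other way. The forecaster concluded that the two forms would lie close, with the step slightly uphill.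

Now you can turn to the calculation. What follows is electronic energy at ωB97M-V/def2-TZVP on geometries from B3LYP-D3(BJ)/def2-SVP in the gas phase wherever nothing else is named, with each barrier counted from the reactant at its lowest located minimum. How high is the saddle point? The climb comes to a barrier of 24.2 kcal/mol in electronic energy above the reactant at its lowest located minimum at ωB97M-V/def2-TZVP//B3LYP-D3(BJ)/def2-SVP in the gas phase. As for that height, the blind forecast of 31.0 kcal/mol for the barrier in electronic energy above the reactant at its lowest located minimum at ωB97M-V/def2-TZVP//B3LYP-D3(BJ)/def2-SVP in the gas phase came out 6.8 kcal/mol too high.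

What other numbers can you call the barrier? Zero-point energy is the vibrational energy that a molecule keeps even in its lowest vibrational state. With that term included, you arrive at a barrier of 23.6 kcal/mol in electronic energy with zero-point energy above the reactant at its lowest located minimum at ωB97M-V/def2-TZVP//B3LYP-D3(BJ)/def2-SVP in the gas phase. Next comes a barrier of 23.3 kcal/mol in enthalpy above the reactant at its lowest located minimum at ωB97M-V/def2-TZVP//B3LYP-D3(BJ)/def2-SVP in the gas phase. In free energy you find a barrier of 24.0 kcal/mol in free energy (harmonic, 1 atm) above the reactant at its lowest located minimum at ωB97M-V/def2-TZVP//B3LYP-D3(BJ)/def2-SVP in the gas phase. The low modes after Grimme give a barrier of 24.0 kcal/mol in free energy (low modes after Grimme, 1 atm) above the reactant at its lowest located minimum at ωB97M-V/def2-TZVP//B3LYP-D3(BJ)/def2-SVP in the gas phase. And the standard state? The harmonic route shows a barrier of 24.0 kcal/mol in free energy (harmonic, 1 M) above the reactant at its lowest located minimum at ωB97M-V/def2-TZVP//B3LYP-D3(BJ)/def2-SVP in the gas phase. The Grimme route shows a barrier of 24.0 kcal/mol in free energy (low modes after Grimme, 1 M) above the reactant at its lowest located minimum at ωB97M-V/def2-TZVP//B3LYP-D3(BJ)/def2-SVP in the gas phase.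

Now keep the geometries and change the functional. The barrier in electronic energy above the reactant at its lowest located minimum in the gas phase, always with the saddle point and the minima on both sides as optimised at B3LYP-D3(BJ)/def2-SVP, comes to 27.6 kcal/mol at B3LYP-D3(BJ)/def2-SVP, 26.1 kcal/mol at M06-2X/def2-TZVP, 24.9 kcal/mol at PBE0-D3(BJ)/def2-TZVP and 24.2 kcal/mol at ωB97M-V/def2-TZVP. Set against the geometry's own level, going from B3LYP-D3(BJ)/def2-SVP to M06-2X/def2-TZVP//B3LYP-D3(BJ)/def2-SVP, in electronic energy in the gas phase, lowers the barrier, counted from the reactant at its lowest located minimum, by 1.5 kcal/mol. Likewise, going from B3LYP-D3(BJ)/def2-SVP to PBE0-D3(BJ)/def2-TZVP//B3LYP-D3(BJ)/def2-SVP, in electronic energy in the gas phase, lowers the barrier, counted from the reactant at its lowest located minimum, by 2.7 kcal/mol.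

Where does the step lead? The path ends with a reaction energy of 4.2 kcal/mol in electronic energy between the minima at the two ends of the path at ωB97M-V/def2-TZVP//B3LYP-D3(BJ)/def2-SVP in the gas phase. The separated molecules show a reaction energy of 4.3 kcal/mol in electronic energy between the separate, relaxed molecules of the two sides at ωB97M-V/def2-TZVP//B3LYP-D3(BJ)/def2-SVP in the gas phase. The geometry's own level returns a reaction energy of 7.2 kcal/mol in electronic energy between the minima at the two ends of the path at B3LYP-D3(BJ)/def2-SVP in the gas phase. The blind forecast of 2.0 kcal/mol for the reaction energy in electronic energy between the separate, relaxed molecules of the two sides at ωB97M-V/def2-TZVP//B3LYP-D3(BJ)/def2-SVP in the gas phase came out 2.3 kcal/mol too low.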